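Which groups sit at the reacting atoms of `C[CH2:7][C:8](=[O:3])[N-:9][N+:1](C)(C)C>>C[CH2:7][N:9]=[C:8]=[O:3].C[N:1](C)C`?

As drawn, from left to right, this step is a Curtius-type rearrangement of an N-acyl aminimide, the carbon group passing from the acyl carbon to nitrogen as the tertiary amine leaves.

N1 carries three methyl groups and the formal positive charge. N9, bonded to N1, carries the formal negative charge and no hydrogen. C8, bonded to N9, bears the carbonyl oxygen O3 and the methylene carbon C7 of an ethyl group.

Which bonds change? C7-N9 forms, and C7-C8 and N9-N1 break. C8-N9 rises to a double bond.

What comes out? One product, `C[CH2:7][N:9]=[C:8]=[O:3]`, is ethyl isocyanate, with the ethyl group on N9 and C8 doubly bonded to N9 and to O3. The other, `C[N:1](C)C`, is trimethylamine, with N1 uncharged.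

Barriers are told in electronic energy, at B3LYP-D3(BJ)/def2-SVP; the zero of every barrier is the reactant at its lowest located minimum; nothing was optimised in a solvent model: the gas-phase geometries are kept, and the energy in such a model is computed on them as they are.

This step has a barrier of 32.4 kcal/mol in the gas phase and one of 35.4 kcal/mol in a conductor-like polarizable continuum model of toluene: a change of +3.0 kcal/mol.

Taking the 33 counted steps of the class together, the shift of the barrier has +2.9 kcal/mol as its median and +2.3 kcal/mol to +3.2 kcal/mol as the span of eight in ten; this step is one of the counted; it lies within that span.

Where a further step of this class comes in, add 2.9 kcal/mol to the value in the gas phase, and the result estimates that step's barrier in the conductor-like model of toluene; the margin on that is 0.6 kcal/mol (so far does the span reach from its median); the margin speaks of the shift alone and leaves open whether the continuum model is right.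

Taking this step as the case, 32.4 kcal/mol plus 2.9 kcal/mol is 35.3 kcal/mol; in the conductor-like model of toluene the calculation finds 35.4 kcal/mol; the gap, 0.1 kcal/mol, lies inside the margin; the barrier in the gas phase, left as it is, lies 3.0 kcal/mol from the value computed in the conductor-like model of toluene.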